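What can be read off the drawing before any number is asked for? The reactant `O=[C:2]([OH:6])[CH:4]=[C:1]=[CH2:3]` carries a carboxyl group on C4, the inner end of an allene. C4 is doubly bonded to C1, and C1 is doubly bonded to the terminal methylene carbon C3. The carboxyl carbon C2 bears a carbonyl oxygen and the hydroxyl oxygen O6, and O6 bears H6. The products are `O=[C:2]=[O:6]` and `[CH3:3][C:1]#[CH:4]`. Between the two drawings, C3-H6 forms, while O6-H6 breaks and C2-C4 breaks. C2-O6 rises to a double bond, C1-C4 rises to a triple bond, and C3-C1 drops to a single bond. The reacting atoms O6, H6, C3, C1, C4 and C2 make up a ring of six atoms at the transition state.

What would one say with the structures alone? The forecaster reasoned that the six-membered array lets the electrons shift around the ring in a single motion, so it expected one stage and no intermediate. The forecaster thought that the barrier should lie under that of the plain alkenyl acids, since a triple bond and carbon dioxide are gained. The forecaster argued that the hydrogen transfer would run ahead of the carbon-carbon cleavage, since the carboxylate-like fragment was thought to be stabilised once the hydrogen has left. The transition state was expected near the middle of the path.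

Before any of this is tested, the conventions have to be known. On the energies: unless something else is named, an energy here is an electronic energy at B3LYP-D3(BJ)/def2-SVP in the gas phase, and a barrier is counted from the minimum at the reactant end of the path. On the bookkeeping of bonds: by bond order is meant the Wiberg bond order in the IAO basis, by charge the IAO charge.

Where do the atoms of the ring stand at the start of the stretch, and what has been paid by then? In the calculation, 1% into the stretch of the path in which the bonds change, the electronic energy at B3LYP-D3(BJ)/def2-SVP in the gas phase stands at 10.7 kcal/mol above the minimum at the reactant end of the path; C3-H6 is 1.89 Å long (bond order 0.05), O6-H6 is 0.99 Å long (0.78), C2-C4 is 1.54 Å long (0.94).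

The next thing to know is the height of the top. The path passes over a 38.3 kcal/mol barrier in electronic energy above the minimum at the reactant end of the path at B3LYP-D3(BJ)/def2-SVP in the gas phase. A second functional on the same geometries yields a 42.0 kcal/mol barrier in electronic energy above the minimum at the reactant end of the path at ωB97M-V/def2-TZVP//B3LYP-D3(BJ)/def2-SVP in the gas phase. Against the height, the blind forecast of 31.0 kcal/mol for the barrier in electronic energy above the minimum at the reactant end of the path at B3LYP-D3(BJ)/def2-SVP in the gas phase lies 7.3 kcal/mol under the calculated value.

Where along the stretch is that top? By the computed path, the transition state lies at 42% of the stretch of the path in which the bonds change. The blind forecast that the transition state would be central holds: judged by how far the bond changes have come, the transition state is central.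

How do the two breaking bonds compare at that place? There, O6-H6 is further along than C2-C4 at the transition state. Does that fix a sequence for the whole path? As to the sequence, the blind forecast that O6-H6 would change before C2-C4 along the path has the numbers leaning in its favour: they put O6-H6 ahead, though not by enough on every measure for a firm call.

Is there any resting place on the way across? Concerning the shape of the profile: the forecast that the path would run in one stage holds: the path runs in one stage.

What remains to look at is the far end, where H6 belongs to the methyl group of propyne and carbon dioxide is departing from C4. Near the product end, 94% into the stretch of the path in which the bonds change, the electronic energy at B3LYP-D3(BJ)/def2-SVP in the gas phase stands at 12.4 kcal/mol above the minimum at the reactant end of the path; C3-H6 is 1.10 Å long (bond order 0.89), O6-H6 is 1.95 Å long (0.03), C2-C4 is 2.22 Å long (0.11).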